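Student: In `C[SiH2:2][C:6](c1ccc(F)cc1)=[O:4]>>C[SiH2:2][O:4][C:6]c1ccc(F)cc1`, which bonds change, and how high is the barrier at each level of theory?

Tutor: Start with the bonds. Si2-O4 forms, Si2-C6 breaks, and C6-O4 drops to a single bond. On the left, Si2 carries a methyl group and two hydrogens and stands on C6, and C6 has three neighbours: Si2, O4 and a carbon of the fluorophenyl ring. On the right, Si2 stands on O4, and C6 keeps two neighbours, O4 and that ring carbon.

The step drawn here, read from left to right, is a 1,2-shift of silicon from carbon to oxygen in an acylsilane.

Two questions are open now. How high does the saddle point stand above the reactant, and how far do the barrier and the reaction energy differ from one level to another? The saddle point and the minima on both sides were optimised at B3LYP-D3(BJ)/def2-SVP, and every other level below is a single point on those structures. The level is B3LYP-D3(BJ)/def2-SVP in the gas phase, the energies are given in electronic energy and a barrier is counted from the reactant at its lowest located minimum, unless something else is named. Here the calculation finds a 35.9 kcal/mol barrier at B3LYP-D3(BJ)/def2-SVP in the gas phase, in electronic energy, above the reactant at its lowest located minimum. The step's energy balance comes out as a 32.2 kcal/mol reaction energy at B3LYP-D3(BJ)/def2-SVP in the gas phase, in electronic energy, between the reactant and the product, each at its lowest located minimum.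

What becomes of these two numbers when the basis set stays and the functional changes? The result is a 35.9 kcal/mol barrier at ωB97X-D/def2-SVP//B3LYP-D3(BJ)/def2-SVP in the gas phase, in electronic energy, above the reactant at its lowest located minimum. Beside it stands a 32.8 kcal/mol reaction energy at ωB97X-D/def2-SVP//B3LYP-D3(BJ)/def2-SVP in the gas phase, in electronic energy, between the reactant and the product, each at its lowest located minimum. Going from B3LYP-D3(BJ)/def2-SVP to ωB97X-D/def2-SVP//B3LYP-D3(BJ)/def2-SVP, in electronic energy in the gas phase, moves the barrier, counted from the reactant at its lowest located minimum, by 0.0 kcal/mol: the two values count as about the same.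

Now take one functional through three basis sets, one after another. The series opens with a 31.3 kcal/mol barrier at M06-2X/6-31G(d)//B3LYP-D3(BJ)/def2-SVP in the gas phase, in electronic energy, above the reactant at its lowest located minimum. For the reaction as a whole, the same single point has a 28.4 kcal/mol reaction energy at M06-2X/6-31G(d)//B3LYP-D3(BJ)/def2-SVP in the gas phase, in electronic energy, between the reactant and the product, each at its lowest located minimum. Going from B3LYP-D3(BJ)/def2-SVP to M06-2X/6-31G(d)//B3LYP-D3(BJ)/def2-SVP, in electronic energy in the gas phase, lowers the barrier, counted from the reactant at its lowest located minimum, by 4.6 kcal/mol.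

What does the second basis set give? It brings a 33.4 kcal/mol barrier at M06-2X/6-311+G(d,p)//B3LYP-D3(BJ)/def2-SVP in the gas phase, in electronic energy, above the reactant at its lowest located minimum. The two ends of the step are then separated by a 27.7 kcal/mol reaction energy at M06-2X/6-311+G(d,p)//B3LYP-D3(BJ)/def2-SVP in the gas phase, in electronic energy, between the reactant and the product, each at its lowest located minimum. Going from B3LYP-D3(BJ)/def2-SVP to M06-2X/6-311+G(d,p)//B3LYP-D3(BJ)/def2-SVP, in electronic energy in the gas phase, lowers the barrier, counted from the reactant at its lowest located minimum, by 2.5 kcal/mol.

And the third basis set? It returns a 29.2 kcal/mol barrier at M06-2X/def2-TZVP//B3LYP-D3(BJ)/def2-SVP in the gas phase, in electronic energy, above the reactant at its lowest located minimum. Between the two ends, the computed value is a 24.9 kcal/mol reaction energy at M06-2X/def2-TZVP//B3LYP-D3(BJ)/def2-SVP in the gas phase, in electronic energy, between the reactant and the product, each at its lowest located minimum. Going from B3LYP-D3(BJ)/def2-SVP to M06-2X/def2-TZVP//B3LYP-D3(BJ)/def2-SVP, in electronic energy in the gas phase, lowers the barrier, counted from the reactant at its lowest located minimum, by 6.7 kcal/mol.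

One functional remains, paired with that third basis set, and for it the calculation reports a 29.1 kcal/mol barrier at ωB97M-V/def2-TZVP//B3LYP-D3(BJ)/def2-SVP in the gas phase, in electronic energy, above the reactant at its lowest located minimum. Across the whole step it records a 25.5 kcal/mol reaction energy at ωB97M-V/def2-TZVP//B3LYP-D3(BJ)/def2-SVP in the gas phase, in electronic energy, between the reactant and the product, each at its lowest located minimum. Going from B3LYP-D3(BJ)/def2-SVP to ωB97M-V/def2-TZVP//B3LYP-D3(BJ)/def2-SVP, in electronic energy in the gas phase, lowers the barrier, counted from the reactant at its lowest located minimum, by 6.8 kcal/mol.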